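A: Start from the drawing, `C[C:8](C)=[CH:6][CH2:4][S@:3](C)=[O:7]`. S3 carries a methyl group and the oxygen O7, and it is bonded to the methylene carbon C4. C4 leads to C6, which is doubly bonded to C8, and C8 bears two methyl groups.

B: And in `C[C:8](C)([CH:6]=[CH2:4])[O:7][S:3]C` the oxygen sits on C8.

A: Yes. C8-O7 forms and C4-S3 breaks. C6-C4 rises to a double bond, and C8-C6 drops to a single bond. The reacting atoms S3, O7, C8, C6 and C4 make a ring of five.

B: What would one expect for the height of that saddle point?

A: The forecaster reasoned that the two methyl groups on C8 should make it costlier to bring O7 within reach. It thought that the same groups would stabilise partial positive character growing on C8. The forecaster expected a barrier typical of pericyclic shifts, because it judged the ring small and the weakened sulfur-oxygen bond strong and polarised.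

B: And the energy balance of the two sides?

A: The forecaster argued that the reactant should keep a strong sulfur-oxygen bond and a trisubstituted alkene. It held that the product would trade these for a weaker sulfur-oxygen single bond and a terminal alkene, and that the tertiary carbon-oxygen bond would be a real gain. It still expected the sulfoxide to lie lower.

B: Fix the convention before any value.

A: Here energies are given in electronic energy at ωB97M-V/def2-TZVP//B3LYP-D3(BJ)/def2-SVP in the gas phase, unless something else is named, and a barrier is counted from the reactant at its lowest located minimum. The calculation gives a 24.3 kcal/mol barrier in electronic energy above the reactant at its lowest located minimum at ωB97M-V/def2-TZVP//B3LYP-D3(BJ)/def2-SVP in the gas phase.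

B: How does the estimate stand against that?

A: On the height, the blind forecast of 23.0 kcal/mol for the barrier in electronic energy above the reactant at its lowest located minimum at ωB97M-V/def2-TZVP//B3LYP-D3(BJ)/def2-SVP in the gas phase came out 1.3 kcal/mol too low, which counts as a hit.

B: The balance?

A: The calculation gives a reaction energy of 1.1 kcal/mol in electronic energy between the separate, relaxed molecules of the two sides at ωB97M-V/def2-TZVP//B3LYP-D3(BJ)/def2-SVP in the gas phase. On that quantity, the blind forecast of 5.0 kcal/mol for the reaction energy in electronic energy between the separate, relaxed molecules of the two sides at ωB97M-V/def2-TZVP//B3LYP-D3(BJ)/def2-SVP in the gas phase came out 3.9 kcal/mol too high.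

B: Is there another starting point for the count?

A: The calculation also gives a 24.3 kcal/mol barrier in electronic energy above the minimum at the reactant end of the path at ωB97M-V/def2-TZVP//B3LYP-D3(BJ)/def2-SVP in the gas phase.

B: Now keep the geometry and change the level.

A: Side by side, on this one geometry the barrier in electronic energy above the reactant at its lowest located minimum in the gas phase comes to 11.6 kcal/mol at B3LYP-D3(BJ)/def2-SVP, 17.1 kcal/mol at M06-2X/def2-SVP, 24.0 kcal/mol at M06-2X/def2-TZVP and 24.3 kcal/mol at ωB97M-V/def2-TZVP. Against the geometry's own level, going from B3LYP-D3(BJ)/def2-SVP to M06-2X/def2-SVP//B3LYP-D3(BJ)/def2-SVP, in electronic energy in the gas phase, raises the barrier by 5.5 kcal/mol, and going from B3LYP-D3(BJ)/def2-SVP to M06-2X/def2-TZVP//B3LYP-D3(BJ)/def2-SVP, in electronic energy in the gas phase, raises the barrier by 12.3 kcal/mol.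

B: The surrounding medium?

A: By the calculation, going from the gas phase to a conductor-like polarizable continuum model of toluene at B3LYP-D3(BJ)/def2-SVP, in electronic energy, raises the barrier by 1.7 kcal/mol, and going from the gas phase to a conductor-like polarizable continuum model of acetonitrile at B3LYP-D3(BJ)/def2-SVP, in electronic energy, raises the barrier by 3.2 kcal/mol.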